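The forecaster thought of the empty p orbital on boron on seeing the two structures. The step as drawn is `C[B:9](C)[C@H:6]1[CH:1]=[CH:4][CH:2]=[C:5]1C1CC1>>C[B:9](C)[C@@H:1]1[CH:6]=[C:5](C2CC2)[CH:2]=[CH:4]1`. The step drawn here, read from left to right, is a [1,5]-sigmatropic shift of a boryl group around a cyclopentadiene ring. In the reactant the dimethylboryl group is bonded through B9 to the saturated ring carbon C6, whose two ring neighbours are C1 and C5, and a cyclopropyl group stands on C5. The bond B9-C1 forms and B9-C6 breaks. Within the ring, C1-C4 and C2-C5 drop to a single bond, while C6-C5 and C4-C2 rise to a double bond, so the diene is rebuilt on the other side of the ring.

The forecaster reasoned that boron could bridge two carbons at once through that orbital and the allylic pi system. The forecaster pictured B9 bridging C6 and C1 at the transition state, with both contacts stretched beyond a normal single bond. The stretch needed should be small for a shift to an adjacent carbon. The forecaster expected a low barrier, since the ring would keep boron close to its new carbon. The forming B9-C1 contact should be a little longer than the breaking B9-C6 contact. The forecaster mistakenly judged the cyclopropyl group on C5 to be remote from the changing bonds, when in fact both ring bonds at C5 change order. The forecaster inferred a step close to thermoneutral, and it concluded that the transition state would be central.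

The calculation locates a saddle point between the two minima, with a single imaginary frequency of 213i cm-1. Of the stretching of the two forming and breaking bonds in the imaginary mode, B9-C1 makes up 42%. The next question is the height of the climb to that saddle point. Barriers are counted from the minimum at the reactant end of the path; unless something else is named they are given in electronic energy, in the gas phase, at ωB97M-V/def2-TZVP//B3LYP-D3(BJ)/def2-SVP. The calculation gives a barrier in electronic energy above the minimum at the reactant end of the path at ωB97M-V/def2-TZVP//B3LYP-D3(BJ)/def2-SVP in the gas phase that comes to 3.0 kcal/mol. The blind forecast of 11.0 kcal/mol for the barrier in electronic energy above the minimum at the reactant end of the path at ωB97M-V/def2-TZVP//B3LYP-D3(BJ)/def2-SVP in the gas phase lies 8.0 kcal/mol over the calculated value. The balance of the whole step is a reaction energy in electronic energy between the minima at the two ends of the path at ωB97M-V/def2-TZVP//B3LYP-D3(BJ)/def2-SVP in the gas phase that comes to 1.1 kcal/mol.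

The geometry starts from B9-C6 measuring 1.61 Å at the reactant end of the path and ends with B9-C1 measuring 1.61 Å at the product end of the path. The optimised saddle point has B9-C1 measuring 1.75 Å at the transition state. The forecast of 1.98 Å for B9-C1 is 0.23 Å longer than the calculated value. On the breaking side, the same structure has B9-C6 measuring 1.79 Å. For this second contact, the forecast of 1.92 Å for B9-C6 is 0.13 Å longer than the calculated value and counts as a hit. Set side by side, B9-C1 at the transition state, 1.75 Å, is shorter than B9-C6, 1.79 Å.

How far have the bonds come at the saddle point? Bond orders are Wiberg bond orders in the IAO basis and charges are IAO charges, at B3LYP-D3(BJ)/def2-SVP. The two bonds to boron show a bond order of 0.58 for B9-C1 at the transition state and a bond order of 0.52 for B9-C6. Around the ring the calculation has a bond order of 1.27 for C6-C5 and a bond order of 1.49 for C4-C2. The remaining ring bonds show a bond order of 1.25 for C1-C4 and a bond order of 1.37 for C2-C5. B9-C1 has covered 61% of the way to its product bond order, and B9-C6 has covered 50% of the way to its product bond order. The two forming and breaking bonds have made 56% of their change in bond order on average. The blind forecast that the transition state would be central holds: the transition state is central.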